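The question is how high the barrier of the step below stands and which numbers that word can mean. Drawn as `CS[C:7](=[S:4])[O:1][C@@:5]1(C(F)(F)F)CCCC[CH2:9]1>>CS[C:7]([SH:4])=[O:1].FC(F)(F)[C:5]1=[CH:9]CCCC1`, the reactant carries the trifluoromethyl group and O1 on the ring carbon C5, and the neighbouring ring carbon C9 bears H9. The ring is six-membered. O1 links C5 to C7, and C7 is double-bonded to S4 and carries a methylthio group.

The step drawn here, read from left to right, is a Chugaev elimination.

H9-S4 forms, while H9-C9 and C5-O1 break. C9-C5 gains double-bond character, O1-C7 rises to a double bond and C7-S4 drops to a single bond. At the transition state the reacting atoms form a ring of six atoms.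

From the structures one would expect the tertiary carbon C5 to weaken the C5-O1 bond. The forecaster reasoned that the two ring carbons should support a partial positive charge at C5. It expected the trifluoromethyl group on C5 to counteract that support and push the barrier back up. The forecaster judged that the ring would add a conformational cost. The forecaster concluded that the barrier would come from a balance of these effects. The forecaster reasoned that a carbon-oxygen double bond would replace a weaker carbon-sulfur double bond. It expected the new sulfur-hydrogen bond and the alkene bond to stand against the lost carbon-oxygen and carbon-hydrogen bonds. The forecaster concluded that the electronic reaction energy should be downhill.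

Unless something else is named, an energy here is an electronic energy at ωB97M-V/def2-TZVP on geometries from B3LYP-D3(BJ)/def2-SVP in the gas phase and a barrier is counted from the reactant at its lowest located minimum. The saddle point stands at a barrier of 37.3 kcal/mol in electronic energy above the reactant at its lowest located minimum at ωB97M-V/def2-TZVP//B3LYP-D3(BJ)/def2-SVP in the gas phase. The blind forecast of 31.0 kcal/mol for the barrier in electronic energy above the reactant at its lowest located minimum at ωB97M-V/def2-TZVP//B3LYP-D3(BJ)/def2-SVP in the gas phase lies 6.3 kcal/mol under the calculated value.

Zero-point energy enters in a barrier of 33.2 kcal/mol in electronic energy with zero-point energy above the reactant at its lowest located minimum at ωB97M-V/def2-TZVP//B3LYP-D3(BJ)/def2-SVP in the gas phase. Enthalpy comes next, with a barrier of 33.4 kcal/mol in enthalpy above the reactant at its lowest located minimum at ωB97M-V/def2-TZVP//B3LYP-D3(BJ)/def2-SVP in the gas phase. Free energy appears as a barrier of 32.8 kcal/mol in free energy (harmonic, 1 atm) above the reactant at its lowest located minimum at ωB97M-V/def2-TZVP//B3LYP-D3(BJ)/def2-SVP in the gas phase. Going from electronic energy to free energy (harmonic, 1 atm) at B3LYP-D3(BJ)/def2-SVP in the gas phase lowers the barrier, counted from the reactant at its lowest located minimum, by 4.5 kcal/mol. The low modes enter in a barrier of 32.8 kcal/mol in free energy (low modes after Grimme, 1 atm) above the reactant at its lowest located minimum at ωB97M-V/def2-TZVP//B3LYP-D3(BJ)/def2-SVP in the gas phase.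

For dissolved species the standard state of a free energy is the reference concentration at which every species is taken to stand when the free energy is quoted. A reference of that kind appears in a barrier of 32.8 kcal/mol in free energy (harmonic, 1 M) above the reactant at its lowest located minimum at ωB97M-V/def2-TZVP//B3LYP-D3(BJ)/def2-SVP in the gas phase. With both treatments the calculation has a barrier of 32.8 kcal/mol in free energy (low modes after Grimme, 1 M) above the reactant at its lowest located minimum at ωB97M-V/def2-TZVP//B3LYP-D3(BJ)/def2-SVP in the gas phase.

A second starting point is the minimum at the reactant end of the path, which gives a barrier of 35.1 kcal/mol in electronic energy above the minimum at the reactant end of the path at ωB97M-V/def2-TZVP//B3LYP-D3(BJ)/def2-SVP in the gas phase.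

The path ends with a reaction energy that comes to -3.8 kcal/mol in electronic energy between the minima at the two ends of the path at ωB97M-V/def2-TZVP//B3LYP-D3(BJ)/def2-SVP in the gas phase. The same path has a reaction energy that comes to -5.2 kcal/mol in electronic energy between the minima at the two ends of the path at B3LYP-D3(BJ)/def2-SVP in the gas phase. The step has a reaction energy that comes to 4.2 kcal/mol in electronic energy between the separate, relaxed molecules of the two sides at ωB97M-V/def2-TZVP//B3LYP-D3(BJ)/def2-SVP in the gas phase. The blind forecast of -10.0 kcal/mol for the reaction energy in electronic energy between the separate, relaxed molecules of the two sides at ωB97M-V/def2-TZVP//B3LYP-D3(BJ)/def2-SVP in the gas phase lies 14.2 kcal/mol under the calculated value.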